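The bonds to be made and broken are named by the labels of `C1CC[C@@:8](C2CC2)([N+:1](=[O:2])[O-:3])[CH2:4]CC1>>[O:2]=[N:1][OH:3].C1CC[C:8](C2CC2)=[CH:4]CC1`: H4-O3 is new on the product side, and H4-C4 and C8-N1 are gone. As drawn, from left to right, this step is a five-centre loss of nitrous acid from a nitroalkane. The reactant `[O:2]=[N+:1]([O-:3])[C:8]1(C2CC2)CCCCC[CH2:4]1` is a seven-membered carbon ring in which C8 bears the nitro group, through N1, and a cyclopropyl group. C8 has four neighbours: C4, a second ring methylene carbon, a carbon of the cyclopropyl group and N1. C4 is a ring methylene carbon that carries H4 and one other hydrogen. N1 is double-bonded to O2 and single-bonded to O3; as drawn, N1 has a formal positive charge and O3 a formal negative charge. The product side holds two separate molecules. One, `[O:2]=[N:1][OH:3]`, is nitrous acid, in which O3 bears the former H4 and the formal charges on N1 and O3 are gone. The other, `[CH:4]1=[C:8](C2CC2)CCCCC1`, is a cycloheptene: C4-C8 rises to a double bond in the seven-membered ring, with the cyclopropyl group on C8 and one hydrogen on C4. C8 and C4 are ring neighbours, and N1, the atom that leaves C8, is the atom bonded to O3. Electronic energies in the gas phase are used throughout; both levels are run on one set of geometries, from B3LYP-D3(BJ)/def2-SVP; by reaction energy is meant the difference between the separate, relaxed molecules of the two sides. For this step the calculation gives a reaction energy of 24.3 kcal/mol at B3LYP-D3(BJ)/def2-SVP and of 17.7 kcal/mol at B3LYP-D3(BJ)/def2-TZVP: the reaction energy shifts by -6.6 kcal/mol. Among the 66 steps counted for this class, shifts run from -7.0 kcal/mol to -5.4 kcal/mol in eight cases of ten, with a median of -6.1 kcal/mol; this step is among those counted and lies inside that span. As to a further step of the class, the class's rule gives its reaction energy at B3LYP-D3(BJ)/def2-TZVP as the one at B3LYP-D3(BJ)/def2-SVP less 6.1 kcal/mol, give or take 0.9 kcal/mol (how far the span above reaches from its median); that margin is on the change of level alone. On this step: 24.3 kcal/mol less 6.1 kcal/mol gives 18.2 kcal/mol, where B3LYP-D3(BJ)/def2-TZVP gives 17.7 kcal/mol, 0.5 kcal/mol away, inside the margin.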